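Question: what does the step drawn here do to the bicyclic reactant, bond by bond?

Read from the left side of `CC[C@@H]1[C@@H](C(=O)OC)[C@H:2]2[CH:8]=[N:4][C@:9]1(C)[N:3]=[N:5]2>>CC[C@@H]1[C@@H](C(=O)OC)[CH:2]=[CH:8][N:4]=[C:9]1C.[N:5]#[N:3]`, C9 carries a methyl group and is bonded to a ring carbon bearing an ethyl group, and C2 carries a hydrogen and is bonded to a ring carbon bearing a methyl ester group. As drawn, from left to right, this step is a retro-Diels-Alder loss of dinitrogen from the bicyclic adduct of an azine and an alkene.

C2 and C9 are the bridgeheads of the reactant, and three bridges of two atoms each join them. One bridge is N3 and N5, double bonded to each other, with N3 attached to C9 and N5 attached to C2. Another is C8 and N4, also double bonded to each other, with C8 attached to C2 and N4 attached to C9; C8 bears a hydrogen. The remaining bridge is the pair of ring carbons named above, the one with the ethyl group and the one with the ester group.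

The right side holds two molecules: the dihydropyridine `CC[C@H]1C(C)=NC=C[C@@H]1C(=O)OC` and dinitrogen `N#N`. The ring of the dihydropyridine has six members, five carbons and one nitrogen.

Two bonds break, C9-N3 and N5-C2, and no bond forms between atoms that were apart on the left side. N3-N5 rises to a triple bond. C2-C8 rises to a double bond, C9-N4 rises to a double bond, and C8-N4 drops to a single bond. The chain C2, C8, N4, C9 thereby carries a double, a single and a double bond in turn. On the product side, C2 and C9 each have three neighbours, and N3 and N5 have one neighbour each, namely one another.

Reaction energies are differences between the separate, relaxed molecules of the two sides; electronic energies in the gas phase are used throughout; the geometries come from B3LYP-D3(BJ)/def2-SVP and stay the same at both levels. This step's reaction energy reads -38.2 kcal/mol at B3LYP/def2-SVP and -31.7 kcal/mol at B3LYP-D3(BJ)/def2-SVP; the shift is +6.5 kcal/mol. For this class (538 counted steps), the median shift is +5.4 kcal/mol and eight of ten fall between +4.8 kcal/mol and +5.9 kcal/mol; this step is among those counted and lies over that span. Given a further step of the class, add 5.4 kcal/mol to its reaction energy at B3LYP/def2-SVP to estimate the one at B3LYP-D3(BJ)/def2-SVP; 0.6 kcal/mol is the margin, as far as that span reaches from the median; the margin tells how well the one level can stand in for the other in this class, not how accurate either is. On this step: -38.2 kcal/mol plus 5.4 kcal/mol gives -32.8 kcal/mol, where B3LYP-D3(BJ)/def2-SVP gives -31.7 kcal/mol, a gap of 1.1 kcal/mol, outside the margin.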